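`O=[N+]([O-])/[CH:9]=[CH:4]/[CH:6]=[CH2:1].O=C1OC[CH:7]=[CH:8]1`

I start with the ring. At the saddle point the reacting atoms C1, C6, C4, C9, C8 and C7 form a ring of six atoms, and its shape is exo. Now I check who brings what. The nitro diene `O=[N+]([O-])/[CH:9]=[CH:4]/[CH:6]=[CH2:1]` brings C1, C6, C4 and C9, with the nitro group on C9. The lactone `O=C1OC[CH:7]=[CH:8]1` brings C7 and C8, with C8 next to the carbonyl carbon. I commit to the bond changes. C1-C7 forms. C9-C8 forms. C1-C6 drops to a single bond, C4-C9 drops to a single bond, C7-C8 drops to a single bond. C6-C4 rises to a double bond. The product is `O=C1OC[C@H:7]2[CH2:1][CH:6]=[CH:4][C@H:9]([N+](=O)[O-])[C@@H:8]12`, a new carbon ring joined to the lactone ring along C7-C8. That settles the step as drawn.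

Now the energies. I fix the convention once: unless something else is named, an energy here is an electronic energy at B3LYP-D3(BJ)/def2-SVP in the gas phase, and a barrier is counted from the separated molecules. The saddle point and the minima on both sides were optimised there, and every other level is a single point on those geometries. How high is the barrier at the geometry's own level? How does the number differ when the level changes? I take the levels in the order of their names.

For this saddle point, the barrier in electronic energy above the separated molecules in the gas phase, always with the saddle point and the minima on both sides as optimised at B3LYP-D3(BJ)/def2-SVP, comes to 15.9 kcal/mol at B3LYP-D3(BJ)/def2-SVP, 26.4 kcal/mol at B3LYP/def2-SVP and 22.7 kcal/mol at ωB97X-D/6-311+G(d,p). Next I isolate the dispersion term within the same functional and basis set: at B3LYP-D3(BJ)/def2-SVP, in electronic energy, the D3(BJ) dispersion term lowers the barrier, counted from the separated molecules, by 10.5 kcal/mol. Then the remaining level, set against the geometry's own: going from B3LYP-D3(BJ)/def2-SVP to ωB97X-D/6-311+G(d,p)//B3LYP-D3(BJ)/def2-SVP, in electronic energy in the gas phase, raises the barrier, counted from the separated molecules, by 6.8 kcal/mol.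

What about the other side of the step? The geometry's own level yields a -43.8 kcal/mol reaction energy in electronic energy between the separate, relaxed molecules of the two sides at B3LYP-D3(BJ)/def2-SVP in the gas phase. Leaving the dispersion term out, I find a -34.4 kcal/mol reaction energy in electronic energy between the separate, relaxed molecules of the two sides at B3LYP/def2-SVP//B3LYP-D3(BJ)/def2-SVP in the gas phase. The remaining single point comes out as a -45.4 kcal/mol reaction energy in electronic energy between the separate, relaxed molecules of the two sides at ωB97X-D/6-311+G(d,p)//B3LYP-D3(BJ)/def2-SVP in the gas phase.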